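Both members start from the diene `[CH2:2]=[CH:7]/[CH:5]=[CH:1]/[N+](=O)[O-]`, whose C1 bears the nitro group and whose C2 is a methylene end. In the fluoro member the diene meets fluoroacetaldehyde, and the reaction is drawn as `O=[N+]([O-])/[CH:1]=[CH:5]/[CH:7]=[CH2:2].FC[CH:6]=[O:3]>>O=[N+]([O-])[C@H:1]1[CH:5]=[CH:7][CH2:2][C@H:6](CF)[O:3]1`. In the dimethylcarbamoyl member the aldehyde is `CN(C)C(=O)C[CH:6]=[O:3]`. C2-C6 forms and C1-O3 forms, so a six-membered ring closes. C6-O3, C1-C5 and C2-C7 each drop to a single bond, and C7-C5 rises to a double bond. The change between the members stands on the carbon next to C6, which is itself no reacting atom. That carbon bears a fluorine in one member and a dimethylcarbamoyl group in the other.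

The forecaster reasoned that the nitro diene would be the electron-poor side and that the carbonyl would have to act as the electron-rich one. Anything draining density from the aldehyde carbon and oxygen should slow the reaction. The forecaster expected the fluorine to exert a strong pull on the carbonyl from the adjacent carbon. The amide group should withdraw more weakly at its distance, and its oxygen might offer electrostatic relief at the transition state. Gas-phase energies should reward such a contact. The forecaster concluded that the dimethylcarbamoyl member would have the lower barrier and that the fluoro member would trail it by a clear margin.

The setting, unless another is named: electronic energy, ωB97M-V/def2-TZVP//B3LYP-D3(BJ)/def2-SVP, the gas phase, with a barrier measured from the separated molecules. The blind forecast that the dimethylcarbamoyl member would have the lower barrier holds: the barrier in electronic energy above the separated molecules at ωB97M-V/def2-TZVP//B3LYP-D3(BJ)/def2-SVP in the gas phase for the dimethylcarbamoyl member, 23.2 kcal/mol, is lower than that for the fluoro member, 26.8 kcal/mol. On the size of the gap, the blind forecast of 1.5 kcal/mol for the gap by which the dimethylcarbamoyl member would lie below the other, both barriers taken in electronic energy above the separated molecules at ωB97M-V/def2-TZVP//B3LYP-D3(BJ)/def2-SVP in the gas phase, came out 2.1 kcal/mol too small. In the calculation, the barrier in electronic energy above the separated molecules at ωB97M-V/def2-TZVP//B3LYP-D3(BJ)/def2-SVP in the gas phase of the fluoro member lies 3.6 kcal/mol above that of the dimethylcarbamoyl member.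

In each member the reacting atoms of the transition state form a ring of six atoms, and its shape is exo. The bonds to ask about are C2-C6 and C1-O3. By bond order is meant the Wiberg bond order in the IAO basis, at B3LYP-D3(BJ)/def2-SVP. At these two bonds, the two members are about the same in the C2-C6 distance, the C1-O3 distance, the share of its change in bond order that C2-C6 has made and the share of its change in bond order that C1-O3 has made, all at the transition state. Along the path, the transition state is central in both members. Computed for the finished step, the reaction energy in electronic energy between the separate, relaxed molecules of the two sides at ωB97M-V/def2-TZVP//B3LYP-D3(BJ)/def2-SVP in the gas phase for the dimethylcarbamoyl member, -33.3 kcal/mol, and that for the fluoro member, -34.0 kcal/mol, are about the same. A second set of computed barriers stands beside these: the barrier in electronic energy above the separated molecules at B3LYP-D3(BJ)/def2-SVP in the gas phase for the fluoro member, 21.2 kcal/mol, is higher than that for the dimethylcarbamoyl member, 16.2 kcal/mol.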